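Right, I start from the two molecules in front of me: `O=[C:8]=[C:2](Cl)Cl` and `CC(C)(Cl)[C:3]#[CH:9]`. The ketene offers two carbons. C8 is the carbonyl carbon, bonded to oxygen, and C2 carries two chlorines. The alkyne offers two carbons as well. C9 is the terminal carbon and carries a hydrogen. C3 is the substituted carbon, and its group is a central carbon with two methyls and a chlorine. Two new carbon-carbon bonds form, and a four-membered ring closes. The starting pair is the same on both paths. What differs is who meets whom.

One way is the substituted carbon to carbonyl carbon path: `O=[C:8]=[C:2](Cl)Cl.CC(C)(Cl)[C:3]#[CH:9]>>CC(C)(Cl)[C:3]1=[CH:9][C:2](Cl)(Cl)[C:8]1=O`. Here C8-C3 forms and C2-C9 forms. The other way is the unsubstituted carbon to carbonyl carbon path: `O=[C:8]=[C:2](Cl)Cl.CC(C)(Cl)[C:3]#[CH:9]>>CC(C)(Cl)[C:3]1=[CH:9][C:8](=O)[C:2]1(Cl)Cl`. Here C8-C9 forms and C2-C3 forms.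

I check the two products. In `CC(C)(Cl)[C:3]1=[CH:9][C:2](Cl)(Cl)[C:8]1=O` the ring carbonyl carbon is bonded directly to the ring carbon that bears the side group. In `CC(C)(Cl)[C:3]1=[CH:9][C:8](=O)[C:2]1(Cl)Cl` the dichlorinated ring carbon has that place, and the carbonyl carbon is bonded to the ring carbon bearing hydrogen. In both, C2-C8 drops to a single bond. In both drawings a double bond joins C3 and C9.

That is all the drawings give me, and I leave the rest open. How far have the new bonds come at each transition state? Which of the two new bonds has come further on each path? How high is each barrier? What sets the two transition states apart?

I take the bonds now. The bond orders are of Wiberg's kind, in the IAO basis and the charges are IAO charges, at B3LYP-D3(BJ)/def2-SVP. I start with the pairing of C8 and C3. The two forming bonds have made 32% of their change in bond order on average at the transition state of the substituted carbon to carbonyl carbon path. Which of its two new bonds has come further? At the transition state of the substituted carbon to carbonyl carbon path, C8-C3 is further along than C2-C9. I note that and move to the pairing of C8 and C9. The two forming bonds have made 26% of their change in bond order on average at the transition state of the unsubstituted carbon to carbonyl carbon path. Same question for its two new bonds. C8-C9 is further along than C2-C3 at the transition state of the unsubstituted carbon to carbonyl carbon path. Where do these saddle points stand along their paths? The transition state is early in both paths.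

Now I need energies. The level is ωB97M-V/def2-TZVP//B3LYP-D3(BJ)/def2-SVP in the gas phase, the energies are given in electronic energy and a barrier is counted from the separated molecules, unless something else is named. Both paths leave from the same pair, and I want each height. From the unsubstituted carbon to carbonyl carbon path to the substituted carbon to carbonyl carbon path the barrier in electronic energy above the separated molecules at ωB97M-V/def2-TZVP//B3LYP-D3(BJ)/def2-SVP in the gas phase goes up by 2.8 kcal/mol, from 15.0 kcal/mol to 17.8 kcal/mol. I set the two side by side, and the unsubstituted carbon to carbonyl carbon path is favoured over the substituted carbon to carbonyl carbon path, of the paths computed.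

So what differs at the two transition states? I begin with how evenly the two new bonds advance. The synchronicity at the transition state of the substituted carbon to carbonyl carbon path, 0.41, is larger than that at the transition state of the unsubstituted carbon to carbonyl carbon path, 0.32.

Next I go to the charges, and the same four atoms come up twice, once on each path. I begin with the carbonyl carbon of the ketene. The charge on C8 at the transition state of the unsubstituted carbon to carbonyl carbon path, 0.31 e, and that at the transition state of the substituted carbon to carbonyl carbon path, 0.30 e, are about the same. Now its partner in the ketene. The charge on C2 at the transition state of the substituted carbon to carbonyl carbon path, -0.19 e, is more positive than that at the transition state of the unsubstituted carbon to carbonyl carbon path, -0.22 e. Then I turn to the alkyne carbons, one pairing at a time. The pairing of C8 with C3 has C3 with a charge of 0.02 e at the transition state of the substituted carbon to carbonyl carbon path and C9 with a charge of -0.08 e. The pairing of C8 with C9 has C3 with a charge of 0.10 e at the transition state of the unsubstituted carbon to carbonyl carbon path and C9 with a charge of -0.16 e.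

What about the two products, do they stand apart in energy? The reaction energy in electronic energy between the separate, relaxed molecules of the two sides at ωB97M-V/def2-TZVP//B3LYP-D3(BJ)/def2-SVP in the gas phase on the unsubstituted carbon to carbonyl carbon path, -57.8 kcal/mol, and that on the substituted carbon to carbonyl carbon path, -58.2 kcal/mol, are about the same. One comparison of barriers remains, and I put it down as it stands. The barrier in electronic energy above the separated molecules at B3LYP-D3(BJ)/def2-SVP in the gas phase on the substituted carbon to carbonyl carbon path, 11.0 kcal/mol, is higher than that on the unsubstituted carbon to carbonyl carbon path, 8.7 kcal/mol.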